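Let us put on the board what the forecaster could see, and what it could not. It had the two reactants, `C[C:9](C)=[NH:6]` and `[NH2:3][NH:2][CH3:7]`, the two products, `C[C:9](C)([NH2:6])[CH3:7]` and `[H]/[N:3]=[N:2]\[H]`, and the list of bonds that change. It had no geometry of the saddle point and no energy.

We read the drawing ourselves. C7-C9 forms and H3-N6 forms. C7-N2 breaks and N3-H3 breaks. In the reactants C9 carries two methyl groups and a double bond to N6; in the product C9 carries three methyl groups and an amino group. N2-N3 rises from a single to a double bond. The reacting atoms C9, N6, H3, N3, N2 and C7 form a ring of six atoms at the transition state.

Now the forecaster's reasoning. The forecaster thought that the hydrogen would be the easy part of the transfer. It reasoned that the methyl group would be the hard part, because carbon should bond poorly to two partners at once. The forecaster argued that a strong bond from carbon to nitrogen would have to be given up, and that nothing on the hydrazine would stabilise the leaving methyl group. It reasoned that the two methyl groups on the imine carbon should make that carbon less electrophilic. The forecaster judged that the two sides would lie near each other in energy, so that no pull should shift the transition state toward either side. From all this it expected a high barrier. For the new carbon-carbon bond it expected a stretched but clearly forming contact. For the breaking bond from nitrogen to hydrogen it expected a moderate extension, because the hydrogen should move easily. With both bonds guessed to be in the middle of their change, the forecaster concluded that the transition state would be central.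

The energies are electronic energies at B3LYP-D3/TZVP in the gas phase, each side as the set optimised it, each molecule on its own: the energies and the saddle point come from the RGD1 data set, which assigned the saddle point to this reaction with a trained classifier and reports no path followed from it at a DFT level. Ours are the bond orders (Wiberg, IAO basis) and the IAO charges, at B3LYP-D3(BJ)/def2-SVP on the set's geometries.

We take the geometry of the ring before anything else, beginning with the methyl carbon. The optimised saddle point has a C7-C9 distance of 2.70 Å at the transition state. The forecast of 2.15 Å for C7-C9 is 0.55 Å shorter than the calculated value. On the other side of the methyl carbon we find a C7-N2 distance of 2.24 Å. The bond orders of these two contacts come out as a bond order of 0.21 for C7-C9 and a bond order of 0.44 for C7-N2.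

Next the hydrogen, which stands between N3 and N6. Toward the hydrazine nitrogen the structure shows an N3-H3 distance of 1.58 Å. On this length, the forecast of 1.25 Å for N3-H3 is 0.33 Å shorter than the calculated value. Toward the imine nitrogen there is an H3-N6 distance of 1.09 Å, and the bond order of H3-N6 at the transition state, 0.67, is larger than that of C7-C9, 0.21.

How far has each bond come at the saddle point? For the carbon pair, C7-C9 stands at 21% of its change in bond order at the transition state, and C7-N2 stands at 58% of its change in bond order. For the hydrogen pair, N3-H3 stands at 75% of its change in bond order, and H3-N6 stands at 72% of its change in bond order. N3-H3 is further along than C7-C9 at the transition state. Over the ring, the four forming and breaking bonds have made 56% of their change in bond order on average at the transition state, with a synchronicity of 0.79 at the transition state. As to where the saddle point lies between the two sides: the blind forecast that the transition state would be central holds: the saddle point is central.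

Now the energies. Between the two sides we have a reaction energy that comes to 7.6 kcal/mol. At this level the two sides lie further apart in energy than the forecaster guessed, with the products higher. For the way back there is a 64.6 kcal/mol reverse barrier above the separate products. In the forward direction the calculation gives a barrier of 72.2 kcal/mol above the separate reactants. The blind forecast of 50.0 kcal/mol for the barrier lies 22.2 kcal/mol under the calculated value.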